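`C(CCC)N1[C@H](CCC1)[CH2:8][n:4]1nc(Cc2ccc(Cl)cc2)c2cccnc2c1=O.c1ccc2c(c1)C([N:6]([O:3])C2=O)=O`

At the transition state of this step, where does H8 stand between C8 and O3?

The drawn step: `C(CCC)N1[C@H](CCC1)[CH2:8][n:4]1nc(Cc2ccc(Cl)cc2)c2cccnc2c1=O.c1ccc2c(c1)C([N:6]([O:3])C2=O)=O>>C1CC[C@H]([CH:8][n:4]2nc(Cc3ccc(cc3)Cl)c3c(nccc3)c2=O)N1CCCC.C1(=O)[N:6](C(c2c1cccc2)=O)[OH:3]`

The reaction is a hydrogen atom transfer to the phthalimide N-oxyl radical.

Reading the structures: H8-O3 forms and C8-H8 breaks. In the substrate, C8 is a methylene carbon with two neighbours besides its hydrogens: N4 and the stereocentre of a saturated ring. That saturated ring has five members and a butyl group on its nitrogen. N4 belongs to a fused ring system and sits between a carbonyl carbon and a second ring nitrogen. The fused ring system also carries a chlorobenzyl group. In the phthalimide oxyl, O3 is bonded to N6, and N6 sits between two carbonyl carbons. In the products, C8 bears one hydrogen and O3 bears the former H8.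

What is open? How long are C8-H8 and H8-O3 at the saddle? Do N6-O3 and C8-N4, which lie next to the reacting atoms, differ across the three structures? How large is the barrier, and where does the step come out?

As anchors for the moving hydrogen, the computation returns a C8-H8 separation of 1.09 Å at the reactant end and an H8-O3 distance of 0.98 Å at the product end of the path. H8 stands between C8 and O3 with 1.22 Å for H8-O3 and 1.32 Å for C8-H8 at the transition state.

Now the neighbouring bonds. The partner's side has an N6-O3 distance of 1.25 Å at the start of the path, an N6-O3 distance of 1.33 Å at the saddle point and an N6-O3 distance of 1.36 Å in the path's last minimum. The substrate's side has C8-N4 of length 1.46 Å at the path's reactant end, a C8-N4 distance of 1.41 Å in the transition structure and a C8-N4 distance of 1.36 Å at the path's end.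

That leaves the energy questions.

Barriers count from the two partners' complex, in gas-phase electronic energy. Both energies and geometries were produced by a neural network potential named OrbMol v2. The potential was trained to match ωB97M-V with def2-TZVPD. A small network taught on like steps at the potential's target DFT level adjusted the electronic energies and left the geometries unchanged.

For the height of the climb, the calculation finds a 25.0 kcal/mol barrier. The step as a whole carries an 8.7 kcal/mol reaction energy, from the first minimum to the last, where the products stay together as one complex. A single conformer and arrangement of the partners was followed, and a lower one is not ruled out. Zero-point energy is missing from the electronic energies, while a hydrogen moves in this step.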